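In `c1coc([C:8]2=[CH:4][CH2:2][N:7]=[N:1][CH2:5]2)c1>>c1coc([C:8]([CH:4]=[CH2:2])=[CH2:5])c1.[N:1]#[N:7]` a furan ring sits on C8 of the six-membered ring on the left, joined through the furan carbon next to its oxygen. As drawn, from left to right, this step is a retro-Diels-Alder loss of dinitrogen from a 3,6-dihydropyridazine to a diene.

The starting molecule, `[CH:4]1=[C:8](c2ccco2)[CH2:5][N:1]=[N:7][CH2:2]1`, has six atoms in its ring, which run C8, C4, C2, N7, N1, C5 and back to C8. C8 and C4 share the one carbon-carbon double bond of that ring, and N7 and N1 share the nitrogen-nitrogen double bond. Each nitrogen has a methylene carbon as its ring neighbour: C2 on N7 and C5 on N1. C8 bears the furan ring and no hydrogen, while C4 bears one hydrogen. The two methylene carbons carry hydrogens alone, and the nitrogens carry no substituent at all. The two sides of the ring differ as drawn: C5 is attached to the carbon with the furan ring, and C2 is attached to the carbon with the hydrogen.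

Two bonds break, C5-N1 and C2-N7, and the two nitrogens leave the ring as one molecule, `[N:1]#[N:7]`, in which N7-N1 rises to a triple bond. Among the carbons, C5-C8 rises to a double bond, C4-C2 rises to a double bond, and C8-C4 drops to a single bond. The bond from C8 to the furan ring stays in place. What is new in the diene `[CH2:2]=[CH:4][C:8](=[CH2:5])c1ccco1` is an open chain of four carbons, C5, C8, C4 and C2, with a methylene end at C5 and another at C2.

Geometries from B3LYP-D3(BJ)/def2-SVP; on them electronic energies in the gas phase, barriers from the reactant at its lowest located minimum. This step's barrier is 10.5 kcal/mol at B3LYP-D3(BJ)/def2-SVP and 8.9 kcal/mol at B3LYP-D3(BJ)/def2-TZVP: it moves by -1.6 kcal/mol. The 326 steps of its class computed alike show -1.7 kcal/mol in the median for that change, eight of ten between -2.0 kcal/mol and -1.2 kcal/mol: this step lies inside that span. A next step of this class computed alike: its barrier at B3LYP-D3(BJ)/def2-SVP plus the class's median, give or take 0.5 kcal/mol, is what to expect at B3LYP-D3(BJ)/def2-TZVP: it held in eight of ten or more of these steps. Tried on this step: 8.8 kcal/mol expected, 8.9 kcal/mol found at B3LYP-D3(BJ)/def2-TZVP: off by 0.1 kcal/mol, inside the allowance.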